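The molecule `Clc1cccc([C:9]([CH2:8][CH2:3][CH:7]=[CH2:6])=[CH2:1])c1` is a chain of six reacting carbon atoms with a double bond at either end. C1 and C6 are terminal methylene carbons, C3 and C8 are the two saturated methylene groups in the middle, and C7 carries a single hydrogen. C9 is the one reacting atom with a substituent: a phenyl ring that has a chlorine atom in the meta position. In the step `Clc1cccc([C:9]([CH2:8][CH2:3][CH:7]=[CH2:6])=[CH2:1])c1>>Clc1cccc([C:9](=[CH2:8])[CH2:1][CH2:6][CH:7]=[CH2:3])c1` the bond C6-C1 forms between the two chain ends and the bond C3-C8 breaks. C7-C3 and C8-C9 each rise to a double bond, while C6-C7 and C9-C1 each drop to a single bond. The product `C=CCCC(=C)c1cccc(Cl)c1` is the same compound as the reactant, with the atoms in exchanged roles. At the transition state the reacting atoms form a ring of six atoms in a chair shape.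

What would one expect from the structures alone? The forecaster reasoned that a reaction whose two ends are the same molecule should have a profile symmetric about its top. It reasoned that the transition state should therefore be central. The forecaster thought that the same symmetry relates the forming and the breaking bond, so that neither would run ahead and the two would change together. It expected no intermediate, and so a path in one stage. For the height, the forecaster argued that the inner carbons would take on radical-like or allylic character in the cyclic array, and that the aryl ring on C9 could spread this character out and bring the barrier below that of the bare diene. The meta chlorine was thought to exert only a weak inductive pull and was expected to alter this estimate hardly at all.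

Following the path needs two conventions. For the energies, the level is B3LYP-D3(BJ)/def2-SVP in the gas phase and the energies are given in electronic energy, unless something else is named; a barrier is counted from the minimum at the reactant end of the path. For the bonds, by bond order is meant the Wiberg bond order in the IAO basis.

The place to look on the reactant side is the gap between the chain ends C1 and C6, set against the central bond: at 26% of the stretch of the path in which the bonds change the electronic energy at B3LYP-D3(BJ)/def2-SVP in the gas phase is 21.8 kcal/mol above the minimum at the reactant end of the path, with C6-C1 at 2.19 Å (bond order 0.24), C3-C8 at 1.64 Å (0.88). Next comes the top of the profile, for which the calculation gives a 29.8 kcal/mol barrier in electronic energy above the minimum at the reactant end of the path at B3LYP-D3(BJ)/def2-SVP in the gas phase. A single-point energy on the same geometry yields a 36.4 kcal/mol barrier in electronic energy above the minimum at the reactant end of the path at ωB97M-V/def2-TZVP//B3LYP-D3(BJ)/def2-SVP in the gas phase. On the height, the blind forecast of 31.0 kcal/mol for the barrier in electronic energy above the minimum at the reactant end of the path at B3LYP-D3(BJ)/def2-SVP in the gas phase lies 1.2 kcal/mol over the calculated value and counts as a hit. Where does this top lie among the bond changes? The transition state comes at 49% of the stretch of the path in which the bonds change. Regarding its position, the blind forecast that the transition state would be central holds: judged by how far the bond changes have come, the transition state is central.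

Do the two sigma bonds keep pace with one another? For the new bond, C6-C1 is half changed at 40% of the stretch of the path in which the bonds change, and for the old one, C3-C8 is half changed at 59% of that stretch. As to the sequence, the blind forecast that the two bonds would change together along the path does not hold: along the path C6-C1 changes before C3-C8.

What remains is the product end, where the separation of C3 and C8 is the thing to watch: at 98% of the stretch of the path in which the bonds change the electronic energy at B3LYP-D3(BJ)/def2-SVP in the gas phase is 10.5 kcal/mol above the minimum at the reactant end of the path, with C6-C1 at 1.58 Å (bond order 0.95), C3-C8 at 2.59 Å (0.06). The blind forecast that the path would run in one stage holds: the path has a single stage.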